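Exam question: how high is the barrier of the step `COC(=O)[C:6](/[CH:5]=[N:1]/Cc1ccccc1)=[N+:3]=[N-:4]>>COC(=O)[c:6]1[cH:5][n:1](Cc2ccccc2)[n:4][n:3]1`, and where on its path does the transition state lie?

The step drawn here, read from left to right, is a ring closure of an alpha-diazoimine to a 1,2,3-triazole.

On the left, C6 carries the ester group and the diazo unit, in which N3 is bound to C6 and N4 stands at the outer end. N3 bears the formal positive charge and N4 the formal negative charge. Next to C6 sits C5, which holds one hydrogen and is double-bonded to N1, and N1 carries the benzyl group. The chain of reacting atoms thus runs N1, C5, C6, N3, N4, with N1 and N4 at its two ends, so joining those two atoms closes a ring. The molecule on the right holds a five-membered ring and no formal charges. The ester group stays on C6 and the benzyl group on N1. None of the bonds inside the ester group or the benzyl group changes.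

Throughout, bond orders are Wiberg bond orders in the IAO basis. One new bond is needed, N1-N4, and nothing on the chain breaks. Three bonds change in formal order, with the ring in its Kekulé form: C5-C6 gains double-bond character, and N1-C5 and C6-N3 drop to single bonds, while N3-N4 stays double as it passes from the diazo unit into the ring.

For the energies along the way, barriers are counted from the minimum at the reactant end of the path; unless something else is named they are given in electronic energy, in the gas phase, at B3LYP-D3(BJ)/def2-SVP. Where do N1 and N4 stand along the path? For N1-N4, at 1% of the stretch of the path in which the bonds change the electronic energy at B3LYP-D3(BJ)/def2-SVP in the gas phase is 5.1 kcal/mol above the minimum at the reactant end of the path, with N1-N4 at 2.65 Å (bond order 0.11).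

How high is the barrier? The calculation gives a 6.9 kcal/mol barrier in electronic energy above the minimum at the reactant end of the path at B3LYP-D3(BJ)/def2-SVP in the gas phase. Beside it stands a 9.1 kcal/mol barrier in electronic energy above the minimum at the reactant end of the path at ωB97M-V/def2-TZVP//B3LYP-D3(BJ)/def2-SVP in the gas phase.

Where does the transition state lie? The transition state comes at 33% of the stretch of the path in which the bonds change, and judged by how far the bond changes have come, the transition state is early.

In how many stages does the path run? The path runs in one stage.

How far has the new bond N1-N4 come at the next point of the path? At 49% of the stretch of the path in which the bonds change the electronic energy at B3LYP-D3(BJ)/def2-SVP in the gas phase is 6.4 kcal/mol above the minimum at the reactant end of the path, with N1-N4 at 2.08 Å (bond order 0.45). The point at 49% of that stretch is not the path's end: its energy stands 24.9 kcal/mol above the minimum at the product end of the path. The step as a whole has a -18.5 kcal/mol reaction energy in electronic energy between the minima at the two ends of the path at B3LYP-D3(BJ)/def2-SVP in the gas phase.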